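How high is the barrier to carrying one aryl ring past the other in this biaryl? The structure is `C(C)C(N[C@H]1CC[CH2:9][c:6]2c1cn[cH:10][c:7]2-[c:3]1[c:5](cc(F)c(F)[cH:2]1)[F:4])=O`. The moving part is the bond C7-C3, which joins the pyridine-type ring to the fluorinated phenyl ring. The pyridine-type ring is fused to a saturated ring, and an amide group hangs from a ring carbon remote from the moving bond. The motion is a biaryl-type turn through the plane. Next to the axis, C6 belongs to a fused ring, C10 bears a hydrogen, C5 bears a fluorine and C2 bears a hydrogen. A neural network potential named OrbMol v2 produced both geometries and energies.

The forecaster, working from the drawing alone, took the methylene of the saturated ring on C6 as the bulkiest neighbour of the moving bond and H10 as the smallest. The forecaster reasoned that the methylene pressed against H2 and H10 against F4 in the flat form, and judged this the easier planar arrangement because the methylene and the fluorine stayed on opposite sides. The forecaster also noted that the biaryl was only doubly ortho-substituted and did not consider it locked. The forecaster counted the contact between the methylene and H2 as the main cost once bonds splayed and rings bent, and treated the side of H10 and F4 as a lesser addition, softened by a weak attraction to H10, which was polarised by the nearby nitrogen. The forecaster thought that conjugation lost at the twisted minimum returned a little energy in the flat form, though the electron-poor rings limited that gain. For the start, the forecaster pictured the methylene pushing the rings well out of plane, short of perpendicular, as some conjugation survived. The forecaster gave the remote amide little influence.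

The potential was built to copy ωB97M-V/def2-TZVPD. The calculated path runs from the first minimum through the transition state to the second minimum. In the first minimum the twist about C7-C3 is about 65°, at the transition state 5°, in the second minimum about 70°. At the saddle point C6 faces C2 and C10 faces C5. A second flat form, C6 beside C5, was left out. On the edge where C6 faces C2, the closest contact at the saddle point is H9···H2 at 1.84 Å; where C10 passes C5, the nearest approach is H10···F4 at 1.94 Å. C7-C3 is 1.49 Å in the first minimum, 1.51 Å at the saddle point and 1.49 Å in the second minimum. The angle C7-C3-C2 passes from 121° in the first minimum to 123° in the transition state and to 121° in the second minimum. At the transition state the torsion C6-C7-C3-C5 comes to 174°. Energies are gas-phase electronic energy, measured from the starting minimum. The path crosses a saddle point 14.0 kcal/mol above the start. A single starting conformer underlies the barrier. The end lies 1.1 kcal/mol above the start, which leaves a barrier of 12.9 kcal/mol for the way back. The guess of 6.5 kcal/mol for the barrier came out 7.5 kcal/mol too low. For the twist at the start the guess stood at 56°, about 9° too narrow.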